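Read the groups at the reacting atoms straight off the drawing: `O=c1o[c:2](-c2ccccc2)[cH:6][cH:3][cH:7]1.C[C:5]#[CH:1]>>C[C:5]1=[CH:1][C@H:7]2C(=O)O[C@:2]1(c1ccccc1)[CH:6]=[CH:3]2`. As drawn, from left to right, this step is a Diels-Alder reaction of a 2-pyrone with an alkyne.

The pyrone is a six-membered ring of five carbons and one oxygen. C2 carries the phenyl group and is bonded to the ring oxygen, so this reacting carbon has no hydrogen. C7 stands at the other end of the carbon run C2, C6, C3, C7. It carries a hydrogen and is bonded to the ring carbonyl carbon, which holds the carbonyl oxygen and the ring oxygen. C6 and C3 carry one hydrogen each. In the alkyne, C5 carries the methyl group and C1 carries a hydrogen, with a triple bond between them.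

The alkyne end with the hydrogen pairs with the pyrone carbon beside the carbonyl, and the end with the methyl group pairs with the carbon that carries the phenyl group. Two bonds form, C7-C1 and C2-C5. Drawn with alternating bonds, the pyrone has double bonds at C6-C2 and C7-C3 and a single bond at C3-C6. In this step C6-C2 drops to a single bond, C7-C3 drops to a single bond, and C3-C6 rises to a double bond. C1-C5 drops to a double bond.

The product has a new six-membered carbon ring through C7, C1, C5, C2, C6 and C3. The carbonyl carbon and the ring oxygen of the pyrone span C7 and C2 as a two-atom bridge. C2 bears the phenyl group, the ring oxygen, C5 and C6; C7 bears its hydrogen, the carbonyl carbon, C1 and C3.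

Electronic energies in the gas phase, barriers from the separated molecules; both levels on geometries from B3LYP-D3(BJ)/def2-SVP. +4.3 kcal/mol: by so much this step's barrier moves from B3LYP-D3(BJ)/def2-SVP, 20.2 kcal/mol, to ωB97M-V/def2-TZVP, 24.5 kcal/mol. Among the 163 steps of its class computed alike the median move is +4.7 kcal/mol; between +4.0 kcal/mol and +7.1 kcal/mol lie eight of ten: this step lies inside that span. Add the class's median to a barrier at B3LYP-D3(BJ)/def2-SVP: in eight of ten or more of these steps the sum lay within 2.4 kcal/mol of the barrier at ωB97M-V/def2-TZVP; on a next step of the class allow for as much. This step's own sum, 24.9 kcal/mol, misses its barrier at ωB97M-V/def2-TZVP by 0.4 kcal/mol: within the allowance; with nothing added the two barriers lie 4.3 kcal/mol apart; this step is one of the 163 steps counted.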